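A: Take the ring as drawn in the methoxy member, `CO[C:9]1=[C:6](C)[N:5](c2ccccc2)[C:10](=[O:4])[C:8]1=[O:3]`. Its five ring atoms are N5, C6, C9, C8 and C10. N5 carries a phenyl group and C6 a methyl group, while C8 and C10 each carry a carbonyl oxygen, O3 and O4.

B: Which bonds have to go?

A: N5-C10 and C10-C8 break in the same step, and C10 leaves with O4 as carbon monoxide. The open chain that remains, `CO[C:9](=[C:8]=[O:3])/[C:6](C)=[N:5]/c1ccccc1`, has a ketene at C8 and an imine at N5.

B: And the one change?

A: It sits on C9. The partner, `COC[C:9]1=[C:6](C)[N:5](c2ccccc2)[C:10](=[O:4])[C:8]1=[O:3]`, is the methoxymethyl member, with a methylene between C9 and the oxygen. Neither breaking bond ends at C9, but C9 is joined to C8, which is one end of C10-C8.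

B: What would one expect from the structures alone?

A: The forecaster judged the methoxymethyl arm a nearly neutral alkyl group that would change little on the way to the transition state. The forecaster reasoned that the methoxy oxygen would spread its lone pair over the opening framework there. It expected the methoxy member to have the lower barrier. It expected the gap to be slight because the group would stand apart from the breaking bonds.

B: And the barriers?

A: Energies first: energies are given in electronic energy at ωB97M-V/def2-TZVP//B3LYP-D3(BJ)/def2-SVP in the gas phase, unless something else is named, and a barrier is counted from the minimum at the reactant end of the path. The blind forecast that the methoxy member would have the lower barrier does not hold: the barrier in electronic energy above the minimum at the reactant end of the path at ωB97M-V/def2-TZVP//B3LYP-D3(BJ)/def2-SVP in the gas phase for the methoxy member, 44.6 kcal/mol, is higher than that for the methoxymethyl member, 41.2 kcal/mol.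

B: The gap?

A: The blind forecast of 1.5 kcal/mol for the gap by which the methoxy member would lie below the other, both barriers taken in electronic energy above the minimum at the reactant end of the path at ωB97M-V/def2-TZVP//B3LYP-D3(BJ)/def2-SVP in the gas phase, came out 4.9 kcal/mol too large. The barrier in electronic energy above the minimum at the reactant end of the path at ωB97M-V/def2-TZVP//B3LYP-D3(BJ)/def2-SVP in the gas phase of the methoxymethyl member lies 3.4 kcal/mol below that of the methoxy member.

B: C8 stands next to the group. What does C10-C8 look like at each saddle point?

A: The methoxy member shows a C10-C8 distance of 2.34 Å at the transition state of the methoxy member, and the methoxymethyl member shows a C10-C8 distance of 2.31 Å at the transition state of the methoxymethyl member.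

B: And the bond at the ring nitrogen?

A: N5-C10 at the transition state of the methoxy member, 2.22 Å, is longer than that bond at the transition state of the methoxymethyl member, 2.16 Å.

B: How far has each member come overall?

A: By bond order is meant the Wiberg bond order in the IAO basis, at B3LYP-D3(BJ)/def2-SVP. On that measure, the two members are about the same in the mean share of their change in bond order that the two breaking bonds have made and the synchronicity, all at the transition state. The transition state is late in both members.

B: Where does the step end?

A: The reaction energy in electronic energy between the minima at the two ends of the path at ωB97M-V/def2-TZVP//B3LYP-D3(BJ)/def2-SVP in the gas phase for the methoxymethyl member, 26.3 kcal/mol, is lower than that for the methoxy member, 31.4 kcal/mol.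

B: Does the N5-C10 distance at the transition state go with the barrier in this pair?

A: In this pair the lower barrier in electronic energy above the minimum at the reactant end of the path at ωB97M-V/def2-TZVP//B3LYP-D3(BJ)/def2-SVP in the gas phase goes with the shorter N5-C10 distance at the transition state.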